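`O=[N+]([O-])c1cccc([C@H:8]2[CH:1]=[CH:7][CH2:2][S@@:9](=O)[O:3]2)c1`

The ring carbon C8 of the reactant carries a hydrogen and a phenyl ring with a nitro group in the meta position, and its ring neighbours are the oxygen O3 and the alkene carbon C1. The sulfur S9, bonded to O3, carries an oxygen outside the ring. The reaction as drawn is `O=[N+]([O-])c1cccc([C@H:8]2[CH:1]=[CH:7][CH2:2][S@@:9](=O)[O:3]2)c1>>O=[N+]([O-])c1cccc(/[CH:8]=[CH:1]\[CH:7]=[CH2:2])c1.O=[S:9]=[O:3]`. The step drawn here, read from left to right, is a retro-hetero-Diels-Alder loss of sulfur dioxide from a sultine to a diene.

The reactant holds a six-membered ring, running C8, C1, C7, C2, S9, O3 and back to C8. C8 is a stereocentre, bonded to the aryl group, a hydrogen, O3 and C1. C1 and C7 each bear one hydrogen and share the carbon-carbon double bond of the ring. C2 is a methylene carbon between C7 and S9. S9 is also a stereocentre: it is bonded to C2 and O3, and its exocyclic oxygen is drawn with a double bond. Two ring bonds break, C2-S9 and C8-O3, and these two breaks divide the ring into a chain of four carbons, C8, C1, C7 and C2, and a fragment made of S9 and its two oxygens. In the same step, C1-C8 and C2-C7 each rise to a double bond, C7-C1 drops to a single bond, and O3-S9 rises to a double bond. In the new diene, C2 is a terminal methylene end, C8 bears the aryl group and one hydrogen, and the aryl group and C7 stand cis across the C1-C8 double bond. The new sulfur dioxide molecule has S9 doubly bonded to both oxygens. The nitro group and the benzene ring keep their bonds as drawn.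

Barriers from the reactant at its lowest located minimum, in electronic energy, in the gas phase, on geometries optimised at B3LYP-D3(BJ)/def2-SVP. The path computed for this step runs through the exo saddle point. At B3LYP-D3(BJ)/def2-SVP this step's barrier is 20.3 kcal/mol, at ωB97M-V/def2-TZVP 26.8 kcal/mol: a move by +6.5 kcal/mol. The class's own record, 78 steps computed alike: a median move of +5.6 kcal/mol, eight of ten from +3.5 kcal/mol to +8.1 kcal/mol: this step lies inside that span. Add the class's median to a barrier at B3LYP-D3(BJ)/def2-SVP: in eight of ten or more of these steps the sum lay within 2.5 kcal/mol of the barrier at ωB97M-V/def2-TZVP; on a next step of the class allow for as much. For this step too the sum came within the allowance: 25.9 kcal/mol, 0.9 kcal/mol from its barrier at ωB97M-V/def2-TZVP.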